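Groups at the reacting atoms, read off `C=[CH:8][C:2](O)(O)[C@@H:5](C)[CH:3]=O>>C[CH:5]=[C:2](O)O.C=[CH:8][CH:3]=O`: C2 carries two hydroxyl groups, C8 is the inner carbon of a vinyl group, C5 carries a methyl group and one hydrogen, and C3 is the carbon of an aldehyde group. Its class: steps of two public data sets, computed anew, in which bonds between the same elements form, break and change their order in the same pattern.

Notes on the reactant. The labelled carbons make a chain of four: C8 is bonded to C2, C2 to C5, and C5 to C3. C2 is therefore the carbon of a geminal diol, flanked by the vinyl group on one side and by C5 on the other. C5 is the one stereocentre as drawn, and the aldehyde group hangs from it. C3 and C8 are the two ends of the chain and share no bond in the reactant. One molecule goes in, two come out.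

The bond changes, all in this one step: C2-C8 breaks, C5-C3 breaks, C3-C8 forms, and C2-C5 rises to a double bond. Two bonds break and one forms, and the fourth only changes its order. At the saddle point the reacting atoms C2, C5, C3 and C8 form a ring of four atoms.

What is new in the products: C3 now bears the vinyl group through C8 and keeps its oxygen and hydrogen, which makes an unsaturated aldehyde. The second product is an alkene built on the new double bond C2-C5, with both hydroxyl groups on C2 and the methyl group and hydrogen on C5. The stereocentre of the reactant is gone, and C5 is now a trigonal alkene carbon.

Gas phase, electronic energies, barriers from the minimum at the reactant end of the path; the geometries come from B3LYP-D3(BJ)/def2-SVP. From M06-2X/def2-TZVP to ωB97M-V/def2-TZVP this step's barrier goes from 69.3 kcal/mol to 69.4 kcal/mol: by +0.1 kcal/mol. The 413 steps of its class computed alike show +0.6 kcal/mol in the median for that change, eight of ten between -0.9 kcal/mol and +1.7 kcal/mol: this step lies inside that span. What to allow for on a next step of this class computed alike: 1.5 kcal/mol around the barrier at M06-2X/def2-TZVP with the class's median added, as in eight of ten or more of these steps. This step's own sum, 69.9 kcal/mol, misses its barrier at ωB97M-V/def2-TZVP by 0.5 kcal/mol: within the allowance; taken as it is, the barrier at M06-2X/def2-TZVP misses that at ωB97M-V/def2-TZVP by 0.1 kcal/mol; this step is one of the 413 steps counted.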